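`COC(=O)C[N+:8](=[CH2:5])[O-:3].C/[CH:7]=[CH:4]/C=O>>COC(=O)C[N:8]1[CH2:5][C@H:7](C)[C@@H:4](C=O)[O:3]1`

`C1CC1[N+:8](=[CH2:5])[O-:3].C/[CH:7]=[CH:4]/C=O>>C[C@H:7]1[CH2:5][N:8](C2CC2)[O:3][C@@H:4]1C=O`

The two reactions drawn here belong to one class: read from left to right, each is a 1,3-dipolar cycloaddition of a nitrone to an alkene.

One group separates the two structures: the substituent on N8, a (methoxycarbonyl)methyl group in the (methoxycarbonyl)methyl member and a cyclopropyl group in the cyclopropyl member. The (methoxycarbonyl)methyl group joins N8 through a methylene carbon that carries a methyl ester; the cyclopropyl group joins N8 through a carbon of its three-membered ring. The rest of the nitrone is shared: N8 bears the formal positive charge and a double bond to the methylene end C5, and its single bond leads to O3, which bears the formal negative charge. The alkene partner of both members is crotonaldehyde, whose double bond C7-C4 is drawn trans, with a methyl group on C7 and the formyl group on C4. In both reactions two bonds form, C5-C7 and O3-C4; C5-N8 drops to a single bond, and C7-C4 drops to a single bond. The changed group stands directly on N8, an atom that forms no new bond, and next to C5 and O3, which each gain one. Each product is a neutral five-membered isoxazolidine ring of O3, N8, C5, C7 and C4, with the varied group on N8, methyl on C7 and formyl on C4.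

A barrier means, for both members, the height above the separated molecules; which barrier is the lower is said only for gaps over 1.0 kcal/mol; both levels use one set of geometries, optimised at B3LYP-D3(BJ)/def2-SVP; all barriers here are electronic energies in the gas phase. Each member's transition state is the endo one; the exo paths are not compared here. The (methoxycarbonyl)methyl member's barrier stands at 7.1 kcal/mol and the cyclopropyl member's at 14.0 kcal/mol at M06-2X/def2-TZVP: the two lie 6.9 kcal/mol apart, and the (methoxycarbonyl)methyl member has the lower barrier. The (methoxycarbonyl)methyl member comes to a barrier of 6.7 kcal/mol at ωB97M-V/def2-TZVP, the cyclopropyl member to one of 13.1 kcal/mol; the (methoxycarbonyl)methyl member's is the lower by 6.4 kcal/mol. With the change of level the (methoxycarbonyl)methyl member's barrier moves by -0.4 kcal/mol and the cyclopropyl member's by -0.9 kcal/mol; taken as the cyclopropyl member's barrier less the (methoxycarbonyl)methyl member's, the gap is +6.9 kcal/mol at M06-2X/def2-TZVP and +6.4 kcal/mol at ωB97M-V/def2-TZVP, a move of 0.5 kcal/mol. Across 268 counted pairs of 330 reactions in this class, a barrier's move has a median size of 0.7 kcal/mol, a gap's move one of 0.2 kcal/mol, and eight of ten gaps move by no more than 0.5 kcal/mol; counted over the 170 pairs whose gap is called at M06-2X/def2-TZVP: the same order at ωB97M-V/def2-TZVP in 159, the other order in none, too close to call in 11; this pair is one of those counted. Where a further pair of the class comes in, the gap at ωB97M-V/def2-TZVP is usually found within 0.5 kcal/mol of the gap at M06-2X/def2-TZVP; against a gap's 0.2 kcal/mol, a barrier's own median move is 0.7 kcal/mol: twice as much or more; these numbers leave aside how near either level comes to the truth. The gap of this pair moves by 0.5 kcal/mol, which lies within the 0.5 kcal/mol that covers eight cases of ten; and the order stands: the lower barrier is the (methoxycarbonyl)methyl member's at M06-2X/def2-TZVP and at ωB97M-V/def2-TZVP.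

How often such an estimate holds was counted on some computed cases of the class; for further cases it may hold less often.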